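`CCOC(=O)[C@H:6]1[CH:4]=[N:2][CH2:9]1>>CCOC(=O)/[CH:6]=[CH:4]\[N:2]=[CH2:9]`

`O=C[C@@H:6]1[CH:4]=[N:2][CH2:9]1>>O=C/[CH:6]=[CH:4]\[N:2]=[CH2:9]`

Taken from left to right as drawn, the one reaction is a four-electron ring opening of a 1-azetine and so is the other.

The ethoxycarbonyl member carries an ethoxycarbonyl group on C6 where the formyl member carries a formyl group, and that is the single change between the two. In each member the left-hand side is a four-membered ring holding one nitrogen, and the right-hand side is an open chain. The bond C6-C9 breaks. C6-C4 rises to a double bond, N2-C9 rises to a double bond, and C4-N2 drops to a single bond. The changed group stands directly on C6, an atom whose bonds change: on the left-hand side on a ring carbon bonded to C4 and C9, on the right-hand side on a carbon of the double bond C6-C4. A carbonyl carbon is the group's atom bonded to C6. That carbon bears an ethoxy group in the ethoxycarbonyl member and a hydrogen in the formyl member.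

Right-hand side less left-hand side, taken between the reactant and the product, each at its lowest located minimum: that is either member's reaction energy; the four reaction energies are electronic energies, computed at B3LYP-D3(BJ)/def2-SVP; reactants and products keep their gas-phase structures, and the solvent model is applied to these in a single-point calculation; lower means further towards the negative; at 1.0 kcal/mol or less apart, two reaction energies are too close to call. The ethoxycarbonyl member's reaction energy in the gas phase amounts to -10.1 kcal/mol, the formyl member's to -11.9 kcal/mol: a difference of 1.8 kcal/mol, and the formyl member lies lower. Taken in a conductor-like polarizable continuum model of acetonitrile, the reaction energy is -8.6 kcal/mol in the ethoxycarbonyl member's case and -11.7 kcal/mol in the formyl member's; the difference comes to 3.1 kcal/mol, and the lower value belongs to the formyl member. The formyl member's reaction energy less the ethoxycarbonyl member's equals the energy of an exchange on paper, in which the formyl member's reaction runs forwards and the ethoxycarbonyl member's backwards. Between the gas phase and the conductor-like model of acetonitrile the shifts in reaction energy are +1.5 kcal/mol for the ethoxycarbonyl member, +0.2 kcal/mol for the formyl member; the difference was -1.8 kcal/mol and becomes -3.1 kcal/mol: a change of 1.3 kcal/mol. For this class the count runs over 313 pairs, which draw on 264 reactions: a reaction energy shifts by 0.9 kcal/mol in the median, a difference by 0.4 kcal/mol (sizes only); eight in ten differences change by 0.8 kcal/mol at most; a lower member can be named in the gas phase in 232 pairs: in the conductor-like model of acetonitrile the same member is lower in 218, the other in none, and the call is too close in 14; this pair was itself counted. Looking ahead to the next pair of this class, take the difference as it stands in the gas phase and use that value in the conductor-like model of acetonitrile: eight pairs out of ten stay within 0.8 kcal/mol; of the 232 ranked pairs the ranking survives in 218; one reaction energy alone shifts by 0.9 kcal/mol in the median, at least double the 0.4 kcal/mol of a difference; agreement between the two settings is counted; the accuracy of the continuum model is a separate matter. Carried over unchanged, this pair's difference would be off by 1.3 kcal/mol, outside the 0.8 kcal/mol allowed; the formyl member stays the lower member, in the gas phase and in the conductor-like model of acetonitrile.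

How often such an estimate holds was counted on some computed cases of the class; for further cases it may hold less often.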